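Let us start with what is drawn on the board. The anion `O=[CH:1][O-:2]` has its formal negative charge on O2, and O2 sits on C1, the carbon that also bears the carbonyl oxygen. In `C[C@@H:4]([Br:6])c1ccccc1`, the carbon C4 carries a methyl group, a phenyl ring, a hydrogen and Br6. On the product side we find `C[C@H:4]([O:2][CH:1]=O)c1ccccc1` and `[Br-:6]`. So O2-C4 forms, C4-Br6 breaks, and the descriptor at C4 changes between the two sides.

How high would one place this climb from the structures alone? The forecaster reasoned that a carboxylate, with its charge spread over two oxygens, is a weak nucleophile. It reasoned that a secondary carbon should make the approach harder, but that the phenyl ring should stabilise positive character growing on C4. The forecaster judged bromide to be a good leaving group, and it thought that the polar medium would take care of both anions. The barrier should then be moderate. For the reaction energy, the forecaster argued that the new carbon-oxygen bond should be stronger than the carbon-bromine bond given up, and that the step should release energy.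

Now we need a convention for our energies: the level is ωB97M-V/def2-TZVP//B3LYP-D3(BJ)/ma-def2-SVP (with p functions on hydrogen) in a conductor-like polarizable continuum model of acetonitrile and the energies are given in electronic energy, unless something else is named; a barrier is counted from the separated molecules; the geometries were optimised in that medium too. On the height of the saddle point, the blind forecast of 18.0 kcal/mol for the barrier in electronic energy above the separated molecules at ωB97M-V/def2-TZVP//B3LYP-D3(BJ)/ma-def2-SVP (with p functions on hydrogen) in a conductor-like polarizable continuum model of acetonitrile came out 7.2 kcal/mol too high. For the balance between the two sides, the blind forecast of -15.0 kcal/mol for the reaction energy in electronic energy between the separate, relaxed molecules of the two sides at ωB97M-V/def2-TZVP//B3LYP-D3(BJ)/ma-def2-SVP (with p functions on hydrogen) in a conductor-like polarizable continuum model of acetonitrile came out 8.0 kcal/mol too high.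

With the plain number on the board, namely a barrier in electronic energy above the separated molecules at ωB97M-V/def2-TZVP//B3LYP-D3(BJ)/ma-def2-SVP (with p functions on hydrogen) in a conductor-like polarizable continuum model of acetonitrile that comes to 10.8 kcal/mol, we walk through the kinds of energy. With the vibrational ground level included, going from electronic energy to electronic energy with zero-point energy at B3LYP-D3(BJ)/ma-def2-SVP (with p functions on hydrogen) in a conductor-like polarizable continuum model of acetonitrile moves the barrier, counted from the separated molecules, by 0.0 kcal/mol, which counts as about the same. One rung on, going from electronic energy to enthalpy at B3LYP-D3(BJ)/ma-def2-SVP (with p functions on hydrogen) in a conductor-like polarizable continuum model of acetonitrile moves the barrier, counted from the separated molecules, by 0.4 kcal/mol, which counts as about the same. Then comes the entropy term, and going from electronic energy to free energy (harmonic, 1 atm) at B3LYP-D3(BJ)/ma-def2-SVP (with p functions on hydrogen) in a conductor-like polarizable continuum model of acetonitrile raises the barrier, counted from the separated molecules, by 9.1 kcal/mol. The treatment of low modes after Grimme lets each vibration's entropy lie between that of a harmonic oscillator and that of a free rotor, closer to the rotor the softer the vibration, while zero-point energy and enthalpy stay harmonic. Treated that way, the same saddle point has a barrier in free energy (low modes after Grimme, 1 atm) above the separated molecules at ωB97M-V/def2-TZVP//B3LYP-D3(BJ)/ma-def2-SVP (with p functions on hydrogen) in a conductor-like polarizable continuum model of acetonitrile that comes to 21.3 kcal/mol. After the change of standard state we write down a barrier in free energy (low modes after Grimme, 1 M) above the separated molecules at ωB97M-V/def2-TZVP//B3LYP-D3(BJ)/ma-def2-SVP (with p functions on hydrogen) in a conductor-like polarizable continuum model of acetonitrile that comes to 19.4 kcal/mol.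

What remains is the level of theory on unchanged geometries: with the saddle point and the minima on both sides kept as optimised at B3LYP-D3(BJ)/ma-def2-SVP (with p functions on hydrogen), the barrier in electronic energy above the separated molecules in a conductor-like polarizable continuum model of acetonitrile comes to 6.9 kcal/mol at B3LYP-D3(BJ)/ma-def2-SVP (with p functions on hydrogen), 6.1 kcal/mol at B3LYP-D3(BJ)/def2-TZVP, 11.7 kcal/mol at M06-2X/def2-TZVP, 10.2 kcal/mol at PBE0-D3(BJ)/def2-TZVP and 10.8 kcal/mol at ωB97M-V/def2-TZVP.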